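`c1coc(-c2ccc[c:4]([N:8]=[N+:9]=[N-:6])[n:3]2)c1`

Reading the drawing: the azide group sits on C4, joined through N8, and C4 is the ring carbon right next to the pyridine nitrogen N3. On the other side of N3, the neighbouring ring carbon carries a furan ring, attached through the furan carbon beside its oxygen. So N3 is flanked by two substituted carbons, azide on one side and furan on the other. The other three pyridine carbons each hold a hydrogen. The whole molecule is `[N-]=[N+]=Nc1cccc(-c2ccco2)n1`, or with labels on the reacting atoms, `c1coc(-c2ccc[c:4]([N:8]=[N+:9]=[N-:6])[n:3]2)c1`.

The azide chain runs N8, N9, N6. N9 is drawn with a formal plus charge and N6 with a formal minus charge, and N6 is the free end of the chain.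

Now the reaction, `c1coc(-c2ccc[c:4]([N:8]=[N+:9]=[N-:6])[n:3]2)c1>>c1coc(-c2ccc[c:4]3[n:8][n:9][n:6][n:3]23)c1`. N3-N6 forms, a new bond between the free end of the chain and the pyridine nitrogen, and C4-N8 gains double-bond character. No bond is drawn as breaking, no atom leaves and no hydrogen moves, so the product is an isomer of the reactant.

The product is `c1coc(-c2cccc3nnnn23)c1`, labelled `c1coc(-c2ccc[c:4]3[n:8][n:9][n:6][n:3]23)c1`. The closure makes a five-membered ring of N3, C4, N8, N9 and N6: four nitrogens and one carbon. This ring is fused to the six-membered ring, and the two share the atoms C4 and N3. All three azide nitrogens are now ring members, and the formal charges are gone from the drawing. N3 is bonded to C4, N6 and the furan-bearing carbon. The furan ring itself is unchanged and stays on that same carbon, which now stands next to the fusion nitrogen N3.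

This reaction's class has a card, which rests on 40 reactions of our own computing; each is, as drawn, an azide-tetrazole ring closure, and has a path that joins its two ends; all of them start from a 2-azidopyridine with a group at position 6. At ωB97M-V/def2-TZVP//B3LYP-D3(BJ)/def2-SVP in the gas phase, all energies are electronic; a barrier counts from the minimum at the reactant end of the path. The card's barriers have a median of 20.2 kcal/mol; eight of ten lie between 19.6 kcal/mol and 22.3 kcal/mol. With each member left out in turn, the median of the others misses its barrier by 0.9 kcal/mol on the mean and comes within two kcal/mol for 88% of them. The card's estimate for this reaction, made without it, comes to 20.2 kcal/mol. Calculated, the barrier is 19.9 kcal/mol. Against the card's middle eight tenths this barrier lies inside the span. At 0.3 kcal/mol too high, the estimate's miss is smaller than the card's mean error of 0.9 kcal/mol. At the saddle point, N3-N6: between 1.89 Å and 1.98 Å in eight of ten of the card's reactions, 1.96 Å by the card's estimate, 1.98 Å in the calculation. Judged by how far the bond changes have come, the transition state is early.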